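`C[O:6][C:1](C)(C)[CH2:3][N:7](C)N`

The bonds of this step change in a ring of four atoms at the saddle point, made up of C1, O6, C3 and N7, and the reaction as drawn is `C[O:6][C:1](C)(C)[CH2:3][N:7](C)N>>C[O:6][CH2:3][C:1](C)(C)[N:7](C)N`. A carbon-nitrogen bond forms, a carbon-oxygen bond forms, a carbon-nitrogen bond breaks and a carbon-oxygen bond breaks: this pattern the step shares with the other members of its class, steps that start from one molecule, all from two public data sets, all recomputed at one level. Membership goes by the changing bonds and by which of them share an atom, not by what else the molecule bears; the largest member has 9 non-hydrogen atoms.

What is the starting molecule? It is an open chain built around two neighbouring carbons. C1 has four neighbours other than hydrogen: two methyl groups, the methylene carbon C3 and the oxygen O6. O6 carries a methyl group of its own, and with it forms a methoxy group on C1. C3 is a methylene group whose other neighbour is N7.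

What stands on the nitrogen? N7 has three neighbours: C3, a methyl group and an amino group, whose nitrogen bears two hydrogens.

Which bonds change? On the oxygen side, C1-O6 breaks and C3-O6 forms. On the nitrogen side, C3-N7 breaks and C1-N7 forms.

What is new in the product, `C[O:6][CH2:3][C:1](C)(C)[N:7](C)N`? C3 now bears O6, and C1 now bears N7.

In this class one molecule passes through the saddle point; its barriers here are measured from the minimum at the reactant end of the path, at B3LYP-D3(BJ)/def2-SVP, gas phase, on that level's own geometries and harmonic frequencies. No vibration is ever at rest; what all of them keep at absolute zero is the zero-point energy, and its change enters the barrier. This step's barrier: 78.5 kcal/mol in electronic energy, 74.5 kcal/mol with zero-point energy; the correction is -4.0 kcal/mol. 104 of this class's steps give a median correction of -4.0 kcal/mol; their middle four fifths span -4.6 kcal/mol to -2.8 kcal/mol; the step told here lies inside that range. With only the electronic barrier of a further step in hand: take off 4.0 kcal/mol, keep 1.2 kcal/mol as margin; at least four of five counted steps lay inside. Here: 78.5 kcal/mol less 4.0 kcal/mol leaves 74.5 kcal/mol, against 74.5 kcal/mol computed: 0.0 kcal/mol apart, inside the margin.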